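In `C[C:2]1=[C:4](C=O)[C@@H:10]2[O:9][C:8](=O)[C@@:3]1(F)[CH:11]=[CH:7]2>>O=[C:8]=[O:9].C[c:2]1[c:3](F)[cH:11][cH:7][cH:10][c:4]1C=O`, the groups around the reacting atoms can be read straight off the drawing. C3 carries a fluorine atom and is joined to C2, which carries a methyl group. C10 carries a hydrogen and is joined to C4, which carries a formyl group. C2 and C4 share a double bond, as do C11 and C7, and C11 and C7 sit next to C3 and C10 respectively. C8 is a carbonyl carbon, bonded to C3 on one side and to the ring oxygen O9 on the other, and O9 is bonded to C10. The starting molecule is a cyclic ester with three links between C3 and C10: one through C2 and C4, one through C11 and C7, and one through C8 and O9. The reaction removes the third link. Two bonds break: C3-C8 breaks and C10-O9 breaks, and C8 and O9 leave with the carbonyl oxygen as carbon dioxide, in which O9-C8 rises to a double bond. C2, C3, C11, C7, C10 and C4 end up as a benzene ring, where C3 bears the fluorine and C10 its hydrogen.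

A card (the numbers of one class's reactions, counted together) of this reaction's class rests on 47 reactions that we have computed ourselves; each is, as drawn, a retro-Diels-Alder loss of carbon dioxide from the bicyclic adduct of a 2-pyrone and an alkyne; all of them start from the adduct of 2-pyrone, or a 2-pyrone with one group at position 3, 4, 5 or 6, and a disubstituted alkyne; they have 11 to 15 non-hydrogen atoms in all. A barrier counts from the minimum at the reactant end of the path; all energies are electronic, at ωB97M-V/def2-TZVP//B3LYP-D3(BJ)/def2-SVP in the gas phase. Half of the card's barriers lie under 19.2 kcal/mol, half over it; the middle eight tenths reach from 16.9 kcal/mol to 21.3 kcal/mol. For a member left out, the estimate by the others' median lies 1.9 kcal/mol from its calculated barrier on the mean; it comes within two kcal/mol for 68% of the members. Estimated from the other members alone, this reaction's barrier is 19.3 kcal/mol. This reaction's calculated barrier is 17.6 kcal/mol. This reaction's barrier falls inside the span of eight of ten of the card's barriers. 1.7 kcal/mol too high: so the estimate came out, a miss about as large as the card's mean error of 1.9 kcal/mol. At the saddle point, the card has C3-C8 between 1.67 Å and 1.81 Å in eight of ten reactions and estimates 1.73 Å; calculated: 1.79 Å; the card has C10-O9 between 1.88 Å and 1.96 Å in eight of ten reactions and estimates 1.93 Å; calculated: 1.88 Å.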